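Notes to self on the closure of `C/N=N/N=C=O` to `Cn1n2c(=O)n12`. Start with what sits where, using the labelled drawing `C/[N:4]=[N:9]/[N:6]=[C:1]=O`. N4 carries the methyl group and is doubly bonded to N9. N9 is singly bonded to N6. N6 is doubly bonded to C1, and C1 is doubly bonded to the terminal oxygen, so the chain ends in an isocyanate group. In the product the same four atoms are all tied up in two three-membered rings that share the bond between N9 and N6. To get there, N6-N4 forms and N9-C1 forms. As drawn, N9-N4 drops to a single bond and N6-C1 drops to a single bond. The carbonyl oxygen and the methyl group stay where they are. The reacting atoms form a ring of four atoms at the transition state.

What would one expect from the drawings alone? The forecaster reasoned that a cage of two small fused rings should lie well above the open chain in energy. It reasoned that the transition state should therefore look like the cage and come late. The forecaster expected a very large barrier, since two small rings would be made at once while the azo double bond and the cumulated system would both be given up. On sequence, the forecaster judged C1 to be a good electrophile and pictured the lone pair of N9 attacking it, so N9-C1 should change before N6-N4. The forecaster thought the closure of N6 onto N4 would be the harder event, with no partner of like quality. It concluded that the path would pass one transition state but would run in two stages.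

Now along the path. Conventions before any number: barriers are counted from the minimum at the reactant end of the path; unless something else is named they are given in electronic energy, in the gas phase, at B3LYP-D3(BJ)/def2-SVP. Also, the bond orders are of Wiberg's kind, in the IAO basis.

Look at the two closing contacts near the start of the stretch: at 26% of the stretch of the path in which the bonds change the electronic energy at B3LYP-D3(BJ)/def2-SVP in the gas phase is 52.6 kcal/mol above the minimum at the reactant end of the path, with N6-N4 at 2.20 Å (bond order 0.11), N9-C1 at 1.91 Å (0.21).

Next thing to locate is the top of the profile. In the calculation, the transition state lies at 64% of the stretch of the path in which the bonds change. The climb to it comes out as a barrier of 87.6 kcal/mol in electronic energy above the minimum at the reactant end of the path at B3LYP-D3(BJ)/def2-SVP in the gas phase. A single-point refinement on the same geometry gives a barrier of 82.1 kcal/mol in electronic energy above the minimum at the reactant end of the path at ωB97M-V/def2-TZVP//B3LYP-D3(BJ)/def2-SVP in the gas phase. On the height: the blind forecast of 65.0 kcal/mol for the barrier in electronic energy above the minimum at the reactant end of the path at B3LYP-D3(BJ)/def2-SVP in the gas phase was 22.6 kcal/mol too low.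

How do the two new bonds stand at the top? There, N9-C1 is further along than N6-N4 at the transition state. As for position, the blind forecast that the transition state would be late holds: judged by how far the bond changes have come, the transition state is late.

Then check the same two contacts just past the top, on the product side: at 74% of the stretch of the path in which the bonds change the electronic energy at B3LYP-D3(BJ)/def2-SVP in the gas phase is 85.8 kcal/mol above the minimum at the reactant end of the path, with N6-N4 at 1.88 Å (bond order 0.63), N9-C1 at 1.44 Å (0.88).

Two markers are worth keeping for the pacing of the closures: N9-C1 reaches half of its change at 48% of the stretch of the path in which the bonds change, and N6-N4 reaches half of its change at 67% of that stretch. The blind forecast that N9-C1 would change before N6-N4 along the path has the numbers leaning in its favour: they put N9-C1 ahead, though not by enough on every measure for a firm call. What remains is the form of the path as a whole, and here the forecast that the path would run in two stages does not hold: along the path the bonds change in one stage.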